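Let us read the two drawings before anything else. One reactant is `C[C:9](C)=[NH:5]`: C9 carries two methyl groups and is doubly bonded to N5, which bears one hydrogen. The other is `C/[CH:6]=[C:4](/C)N`: C6 carries a methyl group and a hydrogen, and its doubly bonded neighbour C4 carries a methyl group and an amino group. In the product `C[C:9]1(C)[NH:5][C:4](C)(N)[CH:6]1C` these four atoms make up a four-membered ring. So we need two new bonds: C6-C9 forms, and C4-N5 forms. C4-C6 drops to a single bond, and C9-N5 drops to a single bond.

What would one say from the drawings alone? The forecaster reasoned that the amino group on C4 pushes electron density onto C6 and makes C6 the nucleophilic terminus. It reasoned that C9 is the electrophilic carbon of the other reactant. At the saddle point, C6-C9 was therefore expected to be the more advanced of the two new bonds, and C4-N5 was expected to be the longer contact. For the barrier, the forecaster argued that both reactants are neutral and that the imine carries only alkyl groups. It also thought that a charge-separated saddle point would get no help from its surroundings.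

The RGD1 data set gives the saddle point and the energies: electronic energies at B3LYP-D3/TZVP in the gas phase, each side as the set optimised it, each molecule on its own. Ours, on the set's geometries, are the bond orders (Wiberg, IAO basis) and the IAO charges, at B3LYP-D3(BJ)/def2-SVP. The set assigned the saddle point to this reaction with a trained classifier, and it reports no path followed from it at a DFT level.

We turn to the geometry of the four reacting atoms, where the optimised structure has 1.87 Å for C6-C9 and 2.39 Å for C4-N5 at the transition state. For the carbon-carbon contact, the forecast of 2.10 Å for C6-C9 is 0.23 Å longer than the calculated value. The forecast of 2.50 Å for C4-N5 is 0.11 Å longer than the calculated value and counts as a hit. How far has each bond come? In bond-order terms, C6-C9 has made 59% of its change in bond order, and C4-N5 has made 14% of its change in bond order. Setting the two side by side: the blind forecast that C6-C9 would be further along than C4-N5 at the transition state holds: at the transition state, C4-N5 is less advanced than C6-C9. The two former double bonds show a bond order of 1.09 for C4-C6 at the transition state and a bond order of 1.23 for C9-N5.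

Now, how high does this saddle point sit? The calculation gives a 52.3 kcal/mol barrier above the separate reactants. On that height, the blind forecast of 30.0 kcal/mol for the barrier lies 22.3 kcal/mol under the calculated value. Next comes a -3.8 kcal/mol reaction energy. For the way back, opening the ring, there is a 56.2 kcal/mol reverse barrier above the product.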